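Bonds to make and break in `O=[C:9]1[C@H:10]2[CH:7]=[CH:4][C@@:6](C(F)(F)F)([O:11]1)[C:3](CO)=[CH:8]2>>O=[C:9]=[O:11].OC[c:3]1[c:6](C(F)(F)F)[cH:4][cH:7][cH:10][cH:8]1`: C10-C9 and C6-O11 break, and no bond forms between atoms that are unbonded on the left. The step drawn here, read from left to right, is a retro-Diels-Alder loss of carbon dioxide from the bicyclic adduct of a 2-pyrone and an alkyne.

The reactant, `O=[C:9]1[O:11][C@:6]2(C(F)(F)F)[CH:4]=[CH:7][C@H:10]1[CH:8]=[C:3]2CO`, is a bicyclic lactone with C6 and C10 as its bridgeheads. Three bridges of two atoms each run between them: C9 and O11, the ester carbon and its ring oxygen; C7 and C4, joined by a double bond; and C8 and C3, joined by another double bond. C9 also bears the carbonyl oxygen. C6 carries the trifluoromethyl group and has no hydrogen, while C10 carries one hydrogen. C3 carries the hydroxymethyl group, and C4, C7 and C8 each carry one hydrogen.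

The product side has two separate molecules. One is carbon dioxide, `O=[C:9]=[O:11]`, made up of C9, O11 and the carbonyl oxygen; O11-C9 rises to a double bond. The other is a benzyl alcohol, `OC[c:3]1[cH:8][cH:10][cH:7][cH:4][c:6]1C(F)(F)F`, whose benzene ring runs C3, C6, C4, C7, C10, C8. C10-C7, C10-C8, C4-C6 and C6-C3, drawn single in the reactant, gain double-bond character in that ring. C7-C4 and C8-C3, drawn double in the reactant, are ring bonds of the benzene on the product side. C6 and C10 are drawn as stereocentres in the reactant, and neither product has a stereocentre.

Only the level of the energy changes: the geometries are those of B3LYP-D3(BJ)/def2-SVP; by reaction energy is meant the difference between the separate, relaxed molecules of the two sides; all energies are electronic energies in the gas phase. The reaction energy of this step is -49.6 kcal/mol at B3LYP-D3(BJ)/def2-SVP, -55.0 kcal/mol at B3LYP-D3(BJ)/def2-TZVP: the reaction energy shifts by -5.4 kcal/mol. Within the class, over 367 counted steps, the same change of level shifts the reaction energy by -5.2 kcal/mol in the median, by -6.1 kcal/mol to -4.8 kcal/mol in eight of ten; this step is among those counted and lies inside that span. On a further step of the class, take 5.2 kcal/mol off its reaction energy at B3LYP-D3(BJ)/def2-SVP to estimate the one at B3LYP-D3(BJ)/def2-TZVP; the margin is 0.9 kcal/mol, that span's farthest reach from its median; the margin is on the shift between the two levels alone, not on how accurate either level is. For this step the rule yields -49.6 kcal/mol less 5.2 kcal/mol, that is -54.8 kcal/mol, where B3LYP-D3(BJ)/def2-TZVP gives -55.0 kcal/mol; the difference, 0.2 kcal/mol, is inside the margin. On the same geometries the more reliable ωB97M-V/def2-TZVP gives this step a reaction energy of -44.8 kcal/mol.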